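`COC(=O)[C:5]1=[C:1](C(F)(F)F)[CH2:6][N:2]=[N:7][CH2:4]1>>COC(=O)[C:5]([C:1](C(F)(F)F)=[CH2:6])=[CH2:4].[N:2]#[N:7]`

`CC(C)[C:5]1=[C:1](C(F)(F)F)[CH2:6][N:2]=[N:7][CH2:4]1>>CC(C)[C:5]([C:1](C(F)(F)F)=[CH2:6])=[CH2:4].[N:2]#[N:7]`

Read from left to right, both reactions drawn here are of one class: each is a retro-Diels-Alder loss of dinitrogen from a 3,6-dihydropyridazine to a diene.

One group separates the two structures: the methoxycarbonyl member carries a methoxycarbonyl group on C5, and the isopropyl member carries an isopropyl group there. Everything else in the two drawings is identical. Each starting molecule is a six-membered ring with two neighbouring nitrogens. Going round the ring, the atoms run C5, C1, C6, N2, N7, C4, and C4 is bonded back to C5. C5 and C1 share the ring's carbon-carbon double bond, C1 bears a trifluoromethyl group, C6 and C4 are methylene carbons, and N2 and N7 are joined by a double bond. In both reactions C6-N2 and C4-N7 break, and the ring opens. C6-C1 rises to a double bond, C5-C4 rises to a double bond, C1-C5 drops to a single bond, and N7-N2 rises to a triple bond. The changed group stands on C5, an atom that keeps both its ring neighbours on carbon. C5 is directly bonded to C4, which parts from N7, and lies two bonds from C6, which parts from N2. The products are dinitrogen, from N2 and N7, and a diene with the carbon chain C6, C1, C5, C4, bearing the trifluoromethyl group on C1 and the changed group on C5.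

The barriers are told in electronic energy, in the gas phase; the energies at both levels rest on the geometries optimised at B3LYP-D3(BJ)/def2-SVP; which barrier is the lower is said only for gaps over 1.0 kcal/mol; for either member a barrier is the height above the reactant at its lowest located minimum.

At B3LYP-D3(BJ)/def2-SVP the barrier is 9.0 kcal/mol for the methoxycarbonyl member and 10.7 kcal/mol for the isopropyl member, a gap of 1.7 kcal/mol with the methoxycarbonyl member as the lower.

The barriers at B3LYP-D3(BJ)/def2-TZVP are 7.2 kcal/mol for the methoxycarbonyl member and 9.2 kcal/mol for the isopropyl member: the methoxycarbonyl member has the lower one, by 2.0 kcal/mol.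

Between B3LYP-D3(BJ)/def2-SVP and B3LYP-D3(BJ)/def2-TZVP the two barriers move by -1.8 kcal/mol (the methoxycarbonyl member) and -1.5 kcal/mol (the isopropyl member); the isopropyl member's barrier less the methoxycarbonyl member's makes a gap of +1.7 kcal/mol before the change and of +2.0 kcal/mol after, a move of 0.3 kcal/mol.

With 315 pairs of 253 reactions of this class counted, a barrier's move has a median size of 1.6 kcal/mol, a gap's move one of 0.3 kcal/mol, and eight of ten gaps move by no more than 0.7 kcal/mol; the order that is called at B3LYP-D3(BJ)/def2-SVP, in 144 pairs, stands at B3LYP-D3(BJ)/def2-TZVP in 123, is turned round in none and is too close to call in 21; this pair is among those counted.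

Should a further pair of this class come up, the gap at B3LYP-D3(BJ)/def2-TZVP is usually found within 0.7 kcal/mol of the gap at B3LYP-D3(BJ)/def2-SVP; a barrier by itself moves by 1.6 kcal/mol in the median, at least twice as far as a gap (0.3 kcal/mol); the 0.7 kcal/mol comes from the spread of the gaps' moves and holds nothing of the error of either level.

Here the gap moves by 0.3 kcal/mol and so lies within the 0.7 kcal/mol that eight of ten keep; the order of the two holds, with the methoxycarbonyl member the lower at B3LYP-D3(BJ)/def2-SVP as at B3LYP-D3(BJ)/def2-TZVP.

How often such an estimate holds was counted on some computed cases of the class; for further cases it may hold less often.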